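`[H]/[N:1]=[CH:7]/[C:8](C)=[CH:2]\[NH2:9].C[CH2:10]O`

The bonds to be made and broken, C10-C2 and N1-H10 on the one side and C10-H10 on the other, are read from the reaction as drawn, `[H]/[N:1]=[CH:7]/[C:8](C)=[CH:2]\[NH2:9].C[CH2:10]O>>C/[C:8](=[CH:7]/[NH2:1])[CH:2]([NH2:9])[CH:10](C)O`. The bonds that change in this step: a carbon-carbon bond forms, a hydrogen-nitrogen bond forms, a carbon-hydrogen bond breaks, a carbon-carbon single bond becomes a double bond, a carbon-carbon double bond becomes a single bond and a carbon-nitrogen double bond becomes a single bond; the members of its class, steps that start from two molecules, drawn from a public data set and recomputed here, share this pattern. Membership goes by the changing bonds and by which of them share an atom, not by what else the molecules bear; the largest member has 9 non-hydrogen atoms. One reactant, `[H]/[N:1]=[CH:7]/[C:8](C)=[CH:2]\[NH2:9]`, is an open chain that runs from N1 through C7 and C8 to C2 and ends at the amino nitrogen N9. N1 carries one hydrogen and is double-bonded to C7, which also carries one hydrogen. C7 is singly bonded to C8, and C8 bears a methyl group and is double-bonded to C2. C2 carries one hydrogen and the amino group of N9. The other reactant, `C[CH2:10]O`, is ethanol: C10 bears a methyl group, a hydroxyl group and two hydrogens, one of which is H10. In the step, H10 passes from C10 to N1, and the new bond from C10 ends on C2. Along the chain, C7-N1 drops to a single bond, C7-C8 rises to a double bond and C8-C2 drops to a single bond. At the saddle point six of the seven named atoms, C10, C2, C8, C7, N1 and H10, form a ring, and N9 lies outside it. In the product N1 bears two hydrogens, C2 bears one hydrogen, N9, C8 and C10, and C10 bears one hydrogen, the methyl group, the hydroxyl group and C2. In this class two molecules meet at the saddle point; level, geometries and harmonic frequencies: B3LYP-D3(BJ)/def2-SVP; ideal gases, 298.15 K, 1 atm each; barriers count from the separated molecules. To the electronic barrier are added the changes in zero-point energy and thermal enthalpy and the entropy term, which is minus the temperature times the change in entropy. A correction of +11.2 kcal/mol leads from this step's barrier of 46.4 kcal/mol in electronic energy to 57.6 kcal/mol in free energy. By itself the entropy term is +13.1 kcal/mol: two molecules that moved freely are one unit at the saddle point, and that motion is now vibration. Four in five of 48 counted steps of the class show a correction from +8.0 kcal/mol to +11.2 kcal/mol, median +10.1 kcal/mol; this step's correction lies at the upper end of that range. Adding 10.1 kcal/mol to the electronic barrier of each of these steps gave the one in free energy to within 2.1 kcal/mol in at least four cases in five: the margin to keep. Tried on this step: 46.4 kcal/mol and 10.1 kcal/mol add up to 56.5 kcal/mol; the calculation gives 57.6 kcal/mol: 1.1 kcal/mol off, inside the margin.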